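How high is the barrier of the step `CC[C:4]#[N+:1][N-:5]C.CCO[C:2](C)=[CH2:9]>>CCO[C@:2]1(C)[N:5](C)[N:1]=[C:4](CC)[CH2:9]1`, and what number does each kind of energy give for it?

In `CC[C:4]#[N+:1][N-:5]C`, C4 carries an ethyl group and N5 a methyl group, with N1 between them. In `[CH2:9]=[C:2](C)OCC`, C2 carries a methyl group and an ethoxy group, while C9 is a methylene end. Two bonds form, C4-C9 and N5-C2, and they close a ring of five atoms. C4-N1 drops to a double bond and C9-C2 drops to a single bond.

The step drawn here, read from left to right, is a 1,3-dipolar cycloaddition of a nitrile imine to an alkene.

The forecaster reasoned that the enol ether and the carbon end of the dipole would be a well-matched pair, and that this would keep the barrier low. The forecaster expected the two substituents on C2 and the bending of the linear dipole to add to that barrier. The forecaster argued that a high-energy dipole would trade one of its pi bonds and the pi bond of the alkene for two strong new bonds. It expected a stable ring with a carbon-nitrogen double bond, and it concluded that the reaction would be strongly negative in energy.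

For the numbers, the level is ωB97M-V/def2-TZVP//B3LYP-D3(BJ)/def2-SVP in the gas phase, the energies are given in electronic energy and a barrier is counted from the separated molecules, unless something else is named. The calculation finds a barrier that comes to 8.3 kcal/mol in electronic energy above the separated molecules at ωB97M-V/def2-TZVP//B3LYP-D3(BJ)/def2-SVP in the gas phase. The blind forecast of 11.0 kcal/mol for the barrier in electronic energy above the separated molecules at ωB97M-V/def2-TZVP//B3LYP-D3(BJ)/def2-SVP in the gas phase was 2.7 kcal/mol too high.

The next kind of energy brings a barrier that comes to 8.9 kcal/mol in electronic energy with zero-point energy above the separated molecules at ωB97M-V/def2-TZVP//B3LYP-D3(BJ)/def2-SVP in the gas phase. Enthalpy comes after it, with a barrier that comes to 8.6 kcal/mol in enthalpy above the separated molecules at ωB97M-V/def2-TZVP//B3LYP-D3(BJ)/def2-SVP in the gas phase. The free-energy treatment then gives a barrier that comes to 21.7 kcal/mol in free energy (harmonic, 1 atm) above the separated molecules at ωB97M-V/def2-TZVP//B3LYP-D3(BJ)/def2-SVP in the gas phase.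

The treatment of low modes after Grimme gives each vibration an entropy between that of a harmonic oscillator and that of a free rotor, the softer the vibration, the closer to the rotor, while zero-point energy and enthalpy stay harmonic. This treatment yields a barrier that comes to 22.5 kcal/mol in free energy (low modes after Grimme, 1 atm) above the separated molecules at ωB97M-V/def2-TZVP//B3LYP-D3(BJ)/def2-SVP in the gas phase.

The standard state is the remaining choice. The harmonic treatment there has a barrier that comes to 19.8 kcal/mol in free energy (harmonic, 1 M) above the separated molecules at ωB97M-V/def2-TZVP//B3LYP-D3(BJ)/def2-SVP in the gas phase. The treatment of low modes there has a barrier that comes to 20.6 kcal/mol in free energy (low modes after Grimme, 1 M) above the separated molecules at ωB97M-V/def2-TZVP//B3LYP-D3(BJ)/def2-SVP in the gas phase.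

What remains is where the step leads. The path has a reaction energy of -62.4 kcal/mol in electronic energy between the minima at the two ends of the path at ωB97M-V/def2-TZVP//B3LYP-D3(BJ)/def2-SVP in the gas phase. The geometry method has a reaction energy of -55.4 kcal/mol in electronic energy between the minima at the two ends of the path at B3LYP-D3(BJ)/def2-SVP in the gas phase. The two sides have a reaction energy of -68.5 kcal/mol in electronic energy between the separate, relaxed molecules of the two sides at ωB97M-V/def2-TZVP//B3LYP-D3(BJ)/def2-SVP in the gas phase. The blind forecast of -50.0 kcal/mol for the reaction energy in electronic energy between the separate, relaxed molecules of the two sides at ωB97M-V/def2-TZVP//B3LYP-D3(BJ)/def2-SVP in the gas phase was 18.5 kcal/mol too high.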